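`C/[CH:5]=[CH:1]\Br.C[C:4](=[O:3])[O:6][OH:10]>>C[C@H:5]1[C@@H:1](Br)[O:10]1.C[C:4]([OH:3])=[O:6]`

`C/[CH:5]=[CH:1]\Br.Clc1ccc([C:4](=[O:3])[O:6][OH:10])cc1>>C[C@@H:5]1[C@H:1](Br)[O:10]1.Clc1ccc([C:4]([OH:3])=[O:6])cc1`

One class holds both reactions shown: taken from left to right as drawn, either one is an epoxidation of an alkene by a peracid (the Prilezhaev reaction).

A single group separates the two reactions: C4 of the peracid carries a methyl group in the methyl member and a 4-chlorophenyl group in the 4-chlorophenyl member. Each left-hand side holds two molecules. One is a bromoalkene, with a double bond between C5 and C1 and the bromine on C1. The other is the peracid, in which C4 is double-bonded to O3 and single-bonded to O6, O6 is bonded to O10, and O10 carries H10. Each right-hand side also holds two molecules: an epoxide, a three-membered ring of C1, C5 and O10, and a carboxylic acid, in which O3 carries the former H10. Three bonds are new on the right-hand side: C5-O10, C1-O10 and H10-O3. Two are gone: O10-O6 and O10-H10. C5-C1 drops to a single bond, C4-O3 drops to a single bond, and O6-C4 rises to a double bond. The changed group sits directly on C4 on both sides, on an atom whose bonds change: in the peracid on the left-hand side and in the carboxylic acid on the right-hand side. The chlorine of the 4-chlorophenyl group stands further off, on the ring carbon opposite the one bonded to C4.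

The same structures, those optimised at B3LYP-D3(BJ)/def2-SVP, are used at both levels; gas phase and electronic energy are common to the four reaction energies; one definition serves both members: right-hand side less left-hand side, taken between the separate, relaxed molecules of the two sides; lower means further towards the negative; at 1.0 kcal/mol or less apart, two reaction energies are too close to call.

At B3LYP/def2-SVP, -48.5 kcal/mol is computed as the reaction energy of the methyl member, -49.6 kcal/mol as that of the 4-chlorophenyl member: a difference of 1.1 kcal/mol, and the 4-chlorophenyl member lies lower.

For the reaction energy at B3LYP-D3(BJ)/def2-SVP the calculation returns -48.5 kcal/mol for the methyl member and -49.5 kcal/mol for the 4-chlorophenyl member; with a difference of 1.0 kcal/mol no lower member is named.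

Subtracting the methyl member's reaction energy from the 4-chlorophenyl member's gives the energy of a formal exchange: the 4-chlorophenyl member's reaction forwards, the methyl member's backwards.

The methyl member's reaction energy shifts by 0.0 kcal/mol between B3LYP/def2-SVP and B3LYP-D3(BJ)/def2-SVP; the 4-chlorophenyl member's shifts by +0.1 kcal/mol; with its sign, the difference is -1.1 kcal/mol before and -1.0 kcal/mol after the change, 0.1 kcal/mol apart.

The count for this class covers 756 pairs built from 492 reactions: the median sizes are 0.1 kcal/mol for the shift of a reaction energy and 0.1 kcal/mol for the change of a difference; in eight pairs out of ten the change stays at 0.2 kcal/mol or less; a lower member can be named at B3LYP/def2-SVP in 426 pairs: at B3LYP-D3(BJ)/def2-SVP the same member is lower in 410, the other in none, and the call is too close in 16; this pair was itself counted for the class.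

For one more pair from the class, the difference at B3LYP-D3(BJ)/def2-SVP can be put equal to the one at B3LYP/def2-SVP, a rule that is off by 0.2 kcal/mol or less eight times out of ten; the ranking is kept in 410 of 426 ranked pairs; here the difference is no steadier than a single reaction energy, whose median shift is 0.1 kcal/mol against 0.1 kcal/mol; what is measured is the change of level, not the error of either level.

In this pair the difference changes by 0.1 kcal/mol, within the rule's 0.2 kcal/mol; and a ranking is possible at B3LYP/def2-SVP (the 4-chlorophenyl member lower) but not at B3LYP-D3(BJ)/def2-SVP.

How often such an estimate holds was counted on some computed cases of the class; for further cases it may hold less often.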